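`C[OH:9].[H]/N=[CH:5]\[C:7](=C)C`

Question: what does replacing the hydrogen on C5 by a methyl group do to the barrier and to the transition state of this four-centre exchange with methanol?

Read the structures as drawn. The hydrogen member is `C[OH:9].[H]/N=[CH:5]\[C:7](=C)C>>[H]/N=[CH:5]\[O:9]C.C=[CH:7]C`, the methyl member is `C[OH:9].[H]/N=[C:5](/C)[C:7](=C)C>>[H]/N=[C:5](/C)[O:9]C.C=[CH:7]C`. In both, the reactant methanol carries the O9-H9 bond. The other reactant has an imine carbon C5 bonded to C7, and C7 bears a methyl group and a terminal methylene group. Between reactants and products H9-C7 forms and O9-C5 forms, while O9-H9 breaks and C5-C7 breaks. The products are propene and a molecule in which the methoxy oxygen sits on C5. At the transition state the reacting atoms form a ring of four atoms. The group that varies stands directly on C5, an atom that gains one bond and gives up another.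

From the structures alone the forecaster reasoned that a methyl group on C5 would get in the way of the incoming oxygen and of the bridging hydrogen inside a ring with little room. The forecaster argued that the methyl group would donate into the carbon-nitrogen double bond, so that the oxygen would bond to C5 less readily. The forecaster thought that any stabilisation of the product by the methyl group would do little for the transition state. It therefore expected the hydrogen member to have the lower barrier, and it guessed a definite size for the gap.

For the energies a convention is needed: unless something else is named, an energy here is an electronic energy at B3LYP-D3/TZVP in the gas phase, and a barrier is counted from the separate reactants, each as the data set optimised it on its own. The energies are the RGD1 data set's own, at B3LYP-D3/TZVP; the set assigned each saddle point to its reaction with a trained classifier and reports no path followed from any of them at a DFT level; bond orders and charges are ours, at B3LYP-D3(BJ)/def2-SVP on the data set's geometries. On which member has which barrier: the blind forecast that the hydrogen member would have the lower barrier does not hold: the barrier in electronic energy at B3LYP-D3/TZVP in the gas phase (above the separate reactants, each as the data set optimised it on its own) for the hydrogen member, 75.9 kcal/mol, is higher than that for the methyl member, 73.0 kcal/mol. Going from one member to the other, the barrier in electronic energy at B3LYP-D3/TZVP in the gas phase (above the separate reactants, each as the data set optimised it on its own) of the methyl member lies 2.9 kcal/mol below that of the hydrogen member. As for the size of the gap, the blind forecast of 3.0 kcal/mol for the gap by which the hydrogen member would lie below the other, both barriers taken in electronic energy at B3LYP-D3/TZVP in the gas phase (above the separate reactants, each as the data set optimised it on its own), came out 5.9 kcal/mol too large.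

Now the two saddle points, bond by bond; by bond order is meant the Wiberg bond order in the IAO basis, at B3LYP-D3(BJ)/def2-SVP on the data set's geometries. The varied group stands on C5. The bond to ask about at once is the new one to oxygen: the share of its change in bond order that O9-C5 has made at the transition state of the hydrogen member, 42%, is larger than that at the transition state of the methyl member, 35%. The other changing bond at C5 is the one to C7: the share of its change in bond order that C5-C7 has made at the transition state of the methyl member, 66%, is larger than the share of its change in bond order that C7-C5 has made at the transition state of the hydrogen member, 60%. Within the hydrogen member, at the transition state of the hydrogen member, C7-C5 is further along than O9-C5, and at the transition state of the hydrogen member, H9-C7 and O9-C5 are about equally far along. Also in that member, at the transition state of the hydrogen member, O9-H9 and C7-C5 are about equally far along. Within the methyl member, at the transition state of the methyl member, O9-C5 is less advanced than C5-C7, and at the transition state of the methyl member, H9-C7 is less advanced than C5-C7. For the hydroxyl bond there, O9-H9 is further along than O9-C5 at the transition state of the methyl member. The remaining measures are set side by side: the two members are about the same in the mean share of their change in bond order that the four forming and breaking bonds have made, the share of its change in bond order that H9-C7 has made, the share of its change in bond order that O9-H9 has made and the synchronicity, all at the transition state. On the position of the saddle point, the transition state is central in both members. Finally the two product sides: the reaction energy in electronic energy at B3LYP-D3/TZVP in the gas phase (between the molecules of the two sides, each as the data set optimised it on its own) for the hydrogen member, -0.9 kcal/mol, is higher than that for the methyl member, -2.9 kcal/mol.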